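In `CC[O-:3]` the oxygen O3 carries the negative charge and sits on an ethyl group. In `COC[C@H]1[CH2:8][O:6]1` the methylene carbon C8 and the oxygen O6 belong to a three-membered ring, whose remaining carbon bears the methoxymethyl group. C8 itself carries only hydrogens beside its two ring neighbours. The step, `CC[O-:3].COC[C@H]1[CH2:8][O:6]1>>CC[O:3][CH2:8][C@H](COC)[O-:6]`, needs two changes: O3-C8 forms and C8-O6 breaks, which leaves the negative charge on O6 in `CCOC[C@@H]([O-])COC`.

From the structures one would expect the opening of the small ring to drive the reaction. The forecaster reasoned that moving the charge from a primary to a secondary alkoxide oxygen should cost something against that. It thought that the polar medium should steady the charge on both sides alike, so that the medium should not tilt the balance. For the barrier, the forecaster reasoned that a strong nucleophile and an accessible carbon should help. It also reasoned that O6 should remain a poor leaving group until the ring has opened some way. The methoxymethyl group was expected to matter hardly at all.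

A convention comes before any energy: unless something else is named, an energy here is an electronic energy at ωB97M-V/def2-TZVP on geometries from B3LYP-D3(BJ)/ma-def2-SVP (with p functions on hydrogen) in a conductor-like polarizable continuum model of methanol, and a barrier is counted from the separated molecules; the geometries were optimised in that medium too. For the saddle point the calculation gives a barrier of 10.4 kcal/mol in electronic energy above the separated molecules at ωB97M-V/def2-TZVP//B3LYP-D3(BJ)/ma-def2-SVP (with p functions on hydrogen) in a conductor-like polarizable continuum model of methanol. The blind forecast of 17.0 kcal/mol for the barrier in electronic energy above the separated molecules at ωB97M-V/def2-TZVP//B3LYP-D3(BJ)/ma-def2-SVP (with p functions on hydrogen) in a conductor-like polarizable continuum model of methanol came out 6.6 kcal/mol too high. Across the whole step it finds a -29.6 kcal/mol reaction energy in electronic energy between the separate, relaxed molecules of the two sides at ωB97M-V/def2-TZVP//B3LYP-D3(BJ)/ma-def2-SVP (with p functions on hydrogen) in a conductor-like polarizable continuum model of methanol. On the reaction energy, the blind forecast of -18.0 kcal/mol for the reaction energy in electronic energy between the separate, relaxed molecules of the two sides at ωB97M-V/def2-TZVP//B3LYP-D3(BJ)/ma-def2-SVP (with p functions on hydrogen) in a conductor-like polarizable continuum model of methanol came out 11.6 kcal/mol too high.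

The same saddle point can be quoted in other kinds of energy. As for the vibrational ground state, going from electronic energy to electronic energy with zero-point energy at B3LYP-D3(BJ)/ma-def2-SVP (with p functions on hydrogen) in a conductor-like polarizable continuum model of methanol moves the barrier, counted from the separated molecules, by 0.6 kcal/mol, which counts as about the same. With thermal terms, going from electronic energy to enthalpy at B3LYP-D3(BJ)/ma-def2-SVP (with p functions on hydrogen) in a conductor-like polarizable continuum model of methanol moves the barrier, counted from the separated molecules, by 0.5 kcal/mol, which counts as about the same. The free energy is a different matter: the saddle point then has a barrier of 22.5 kcal/mol in free energy (harmonic, 1 atm) above the separated molecules at ωB97M-V/def2-TZVP//B3LYP-D3(BJ)/ma-def2-SVP (with p functions on hydrogen) in a conductor-like polarizable continuum model of methanol. The treatment of low modes after Grimme places the entropy of each vibration between that of a harmonic oscillator and that of a free rotor, closer to the rotor the softer the vibration, while zero-point energy and enthalpy stay harmonic. Treated in this way, the step shows a barrier of 23.1 kcal/mol in free energy (low modes after Grimme, 1 atm) above the separated molecules at ωB97M-V/def2-TZVP//B3LYP-D3(BJ)/ma-def2-SVP (with p functions on hydrogen) in a conductor-like polarizable continuum model of methanol. Changing the standard state as well leads to a barrier of 21.2 kcal/mol in free energy (low modes after Grimme, 1 M) above the separated molecules at ωB97M-V/def2-TZVP//B3LYP-D3(BJ)/ma-def2-SVP (with p functions on hydrogen) in a conductor-like polarizable continuum model of methanol.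

Next the level of theory is varied: with the saddle point and the minima on both sides kept as optimised at B3LYP-D3(BJ)/ma-def2-SVP (with p functions on hydrogen), the barrier in electronic energy above the separated molecules in a conductor-like polarizable continuum model of methanol comes to 10.4 kcal/mol at B3LYP-D3(BJ)/ma-def2-SVP (with p functions on hydrogen), 7.8 kcal/mol at B3LYP-D3(BJ)/def2-TZVP, 10.2 kcal/mol at PBE0-D3(BJ)/def2-TZVP, 11.5 kcal/mol at ωB97X-D/def2-TZVP and 10.4 kcal/mol at ωB97M-V/def2-TZVP. The medium remains. For methanol, going from the gas phase to a conductor-like polarizable continuum model of methanol at B3LYP-D3(BJ)/ma-def2-SVP (with p functions on hydrogen), both on the geometries optimised in a conductor-like polarizable continuum model of methanol, in electronic energy, raises the barrier, counted from the separated molecules, by 22.3 kcal/mol. For dichloromethane, going from the gas phase to a conductor-like polarizable continuum model of dichloromethane at B3LYP-D3(BJ)/ma-def2-SVP (with p functions on hydrogen), both on the geometries optimised in a conductor-like polarizable continuum model of methanol, in electronic energy, raises the barrier, counted from the separated molecules, by 20.2 kcal/mol. For the third medium, going from the gas phase to a conductor-like polarizable continuum model of water at B3LYP-D3(BJ)/ma-def2-SVP (with p functions on hydrogen), both on the geometries optimised in a conductor-like polarizable continuum model of methanol, in electronic energy, raises the barrier, counted from the separated molecules, by 22.8 kcal/mol.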